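`C/[N:9]=[C:1](\C(F)F)[N:2]=[N+:4]=[N-:7]`

Look at what hangs on the reacting atoms. C1 carries a difluoromethyl group and sits in a double bond to N9, and N9 bears a methyl group. C1 also holds the azide chain through N2, and that chain runs on through N4 to its end at N7. The reaction as drawn is `C/[N:9]=[C:1](\C(F)F)[N:2]=[N+:4]=[N-:7]>>C[n:9]1[c:1](C(F)F)[n:2][n:4][n:7]1`. As drawn, from left to right, this step is an azide-tetrazole ring closure. The one new bond is N9-N7, and it closes the ring. The drawn product is a five-membered ring with the methyl group on one nitrogen and the difluoromethyl group on the carbon.

The forecaster expected an easy closure. It reasoned that the azide must bend and that N9 must turn its lone pair toward N7. The forecaster argued that the difluoromethyl group should make N9 a weaker nucleophile and so raise the barrier somewhat. The forecaster judged that the closure should run downhill because a new sigma bond would form and the ring would gain stabilisation. It reasoned that the difluoromethyl group should trim that gain.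

Now for figures. What follows is electronic energy at ωB97M-V/def2-TZVP on geometries from B3LYP-D3(BJ)/def2-SVP in the gas phase wherever nothing else is named, with each barrier counted from the reactant at its lowest located minimum. The calculation places the saddle point at a barrier of 13.8 kcal/mol in electronic energy above the reactant at its lowest located minimum at ωB97M-V/def2-TZVP//B3LYP-D3(BJ)/def2-SVP in the gas phase. The blind forecast of 18.0 kcal/mol for the barrier in electronic energy above the reactant at its lowest located minimum at ωB97M-V/def2-TZVP//B3LYP-D3(BJ)/def2-SVP in the gas phase lies 4.2 kcal/mol over the calculated value.

A synthetic chemist wants to know what that climb looks like once the vibrations are counted. With zero-point energy included, the climb comes out as a barrier of 13.3 kcal/mol in electronic energy with zero-point energy above the reactant at its lowest located minimum at ωB97M-V/def2-TZVP//B3LYP-D3(BJ)/def2-SVP in the gas phase. Enthalpy puts it at a barrier of 12.9 kcal/mol in enthalpy above the reactant at its lowest located minimum at ωB97M-V/def2-TZVP//B3LYP-D3(BJ)/def2-SVP in the gas phase. Harmonic free energy puts it at a barrier of 13.8 kcal/mol in free energy (harmonic, 1 atm) above the reactant at its lowest located minimum at ωB97M-V/def2-TZVP//B3LYP-D3(BJ)/def2-SVP in the gas phase.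

The treatment of low modes after Grimme gives each vibration an entropy between that of a harmonic oscillator and that of a free rotor, closer to the rotor the softer the vibration, while zero-point energy and enthalpy stay harmonic. That treatment leaves the saddle point at a barrier of 13.9 kcal/mol in free energy (low modes after Grimme, 1 atm) above the reactant at its lowest located minimum at ωB97M-V/def2-TZVP//B3LYP-D3(BJ)/def2-SVP in the gas phase. Switching the standard state, the harmonic free energy stands at a barrier of 13.8 kcal/mol in free energy (harmonic, 1 M) above the reactant at its lowest located minimum at ωB97M-V/def2-TZVP//B3LYP-D3(BJ)/def2-SVP in the gas phase. The low-mode version on that same standard state comes to a barrier of 13.9 kcal/mol in free energy (low modes after Grimme, 1 M) above the reactant at its lowest located minimum at ωB97M-V/def2-TZVP//B3LYP-D3(BJ)/def2-SVP in the gas phase.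

That leaves the ring at the end of the path. The geometry method reports a reaction energy in electronic energy between the minima at the two ends of the path at B3LYP-D3(BJ)/def2-SVP in the gas phase that comes to -17.1 kcal/mol. The step closes with a reaction energy in electronic energy between the minima at the two ends of the path at ωB97M-V/def2-TZVP//B3LYP-D3(BJ)/def2-SVP in the gas phase that comes to -23.6 kcal/mol. The separate molecules show a reaction energy in electronic energy between the separate, relaxed molecules of the two sides at ωB97M-V/def2-TZVP//B3LYP-D3(BJ)/def2-SVP in the gas phase that comes to -23.5 kcal/mol. The blind forecast of -12.0 kcal/mol for the reaction energy in electronic energy between the separate, relaxed molecules of the two sides at ωB97M-V/def2-TZVP//B3LYP-D3(BJ)/def2-SVP in the gas phase lies 11.5 kcal/mol over the calculated value.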